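Let us stand at the board and begin with the substituents, one ketene at a time. In `CO[CH:2]=[C:1]=O` a methoxy group and a hydrogen sit on C2, C2 is doubly bonded to C1, and C1 carries a second double bond, to its oxygen. In `CC(C(C)C)=[C:6]=[O:9]` C6 is doubly bonded to O9 on one side and, on the other, to a carbon that carries a methyl group and an isopropyl group. So the methoxy group stands directly on a reacting atom, while the methyl and isopropyl groups stand one atom away from C6.

Now the whole step as drawn: `CO[CH:2]=[C:1]=O.CC(C(C)C)=[C:6]=[O:9]>>CO[C@H:2]1[C:1](=O)[O:9]/[C:6]1=C(/C)C(C)C`. The step drawn here, read from left to right, is a [2+2] cycloaddition of two ketenes to a 4-alkylidene beta-lactone (the diketene type).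

Let us read the right-hand side slowly. The product as drawn has a four-membered ring. Going round it we meet C2, C1, O9 and C6. C2 still has its methoxy group and its hydrogen, and it is a stereocentre as drawn. C1 has kept its oxygen as a carbonyl group. C6 stands double-bonded to the carbon with the methyl and isopropyl groups, and that double bond lies outside the ring. Comparing the two sides, we can say what has to happen. C2-C6 forms. C1-O9 forms. C2-C1 drops to a single bond, and C6-O9 drops to a single bond. Two atoms of each ketene end up in the ring.

That leaves us with open questions. How high is the climb along this path? Where on the path does the transition state lie? And do the two new bonds change together or one after the other?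

Two conventions go up on the board now. What follows is electronic energy at B3LYP-D3(BJ)/def2-SVP in the gas phase wherever nothing else is named, with each barrier counted from the complex of the two partners. For the bonds, bond orders are Wiberg bond orders in the IAO basis and charges are IAO charges.

We turn to the path itself, and to the distances between C2 and C6 and between C1 and O9. At 3% of the stretch of the path in which the bonds change the electronic energy at B3LYP-D3(BJ)/def2-SVP in the gas phase is 11.4 kcal/mol above the complex of the two partners, with C2-C6 at 2.51 Å (bond order 0.07), C1-O9 at 2.46 Å (0.04).

Next we look at the top of the climb. The calculation gives a barrier of 17.5 kcal/mol in electronic energy above the complex of the two partners at B3LYP-D3(BJ)/def2-SVP in the gas phase, and right beside it stands a barrier of 18.1 kcal/mol in electronic energy above the complex of the two partners at ωB97M-V/def2-TZVP//B3LYP-D3(BJ)/def2-SVP in the gas phase.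

Where on the path do we find this summit? The transition state lies at 31% of the stretch of the path in which the bonds change. How far have the bond changes come there? Judged by how far the bond changes have come, the transition state is early.

Now we track each of the two new bonds along the stretch, one label at a time. C2-C6 reaches half of its change at 43% of the stretch of the path in which the bonds change. C1-O9 reaches half of its change at 54% of that stretch. And how many stages does the path have? Along the path the bonds change in one stage.

The same two distances go on the board once more, with the energy beside them. At 74% of the stretch of the path in which the bonds change the electronic energy at B3LYP-D3(BJ)/def2-SVP in the gas phase is 9.9 kcal/mol below the complex of the two partners, with C2-C6 at 1.66 Å (bond order 0.84), C1-O9 at 1.57 Å (0.77). At 74% of that stretch the path is not yet at its end: the energy there lies 26.3 kcal/mol above the minimum at the product end of the path. The step as a whole has a reaction energy in electronic energy between the minima at the two ends of the path at B3LYP-D3(BJ)/def2-SVP in the gas phase that comes to -36.2 kcal/mol.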